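`C[S:2]C.CCC[CH2:1][Br:8]`

The question is how high the barrier of this step stands, given that one saddle point can be quoted as several different numbers, and what each of those numbers depends on.

Sulfur S2 of `CSC` bears two methyl groups, and C1 of `CCC[CH2:1][Br:8]` is a methylene carbon that bears Br8 and a propyl chain. The step as drawn is `C[S:2]C.CCC[CH2:1][Br:8]>>CCC[CH2:1][S+:2](C)C.[Br-:8]`. S2-C1 forms and C1-Br8 breaks. Two neutral molecules enter, and a sulfonium cation and a bromide anion leave. As drawn, from left to right, this step is a bimolecular alkylation of a sulfide by an alkyl halide to a sulfonium salt.

The forecaster expected the sulfur to be a weak nucleophile. It reasoned that soft sulfur should be well matched to a carbon bound to bromine. It expected the propyl chain on C1 to add only a small cost at the reacting centre. The forecaster judged that bromide should be a good leaving group. The forecaster reasoned that a polar continuum should lower the barrier because the transition state would already carry partial charge on sulfur and bromine. The forecaster weighed the weak nucleophile against the good leaving group and the polar medium to reach its barrier. For the reaction energy, the forecaster reasoned that the carbon-sulfur bond formed would be weaker than the carbon-bromine bond broken. It expected the continuum to solvate the bromide strongly, and it thought that the cation would gain little beyond its alkyl groups. The net result should be mildly downhill.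

Now to the numbers. For the energies that follow, unless something else is named, an energy here is an electronic energy at ωB97M-V/def2-TZVP on geometries from B3LYP-D3(BJ)/ma-def2-SVP (with p functions on hydrogen) in a conductor-like polarizable continuum model of acetonitrile, and a barrier is counted from the separated molecules; the geometries were optimised in that medium too. The answer starts from a barrier in electronic energy above the separated molecules at ωB97M-V/def2-TZVP//B3LYP-D3(BJ)/ma-def2-SVP (with p functions on hydrogen) in a conductor-like polarizable continuum model of acetonitrile that comes to 17.0 kcal/mol. The blind forecast of 23.0 kcal/mol for the barrier in electronic energy above the separated molecules at ωB97M-V/def2-TZVP//B3LYP-D3(BJ)/ma-def2-SVP (with p functions on hydrogen) in a conductor-like polarizable continuum model of acetonitrile lies 6.0 kcal/mol over the calculated value.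

The same saddle point can now be taken through the kinds of energy in turn. The zero-point correction brings a barrier in electronic energy with zero-point energy above the separated molecules at ωB97M-V/def2-TZVP//B3LYP-D3(BJ)/ma-def2-SVP (with p functions on hydrogen) in a conductor-like polarizable continuum model of acetonitrile that comes to 17.2 kcal/mol. Next comes a barrier in enthalpy above the separated molecules at ωB97M-V/def2-TZVP//B3LYP-D3(BJ)/ma-def2-SVP (with p functions on hydrogen) in a conductor-like polarizable continuum model of acetonitrile that comes to 17.4 kcal/mol.

The barrier of the next kind is the one that enters a rate constant: the work needed to bring the starting state to the saddle point at constant temperature and pressure.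

The first value of this kind is a barrier in free energy (harmonic, 1 atm) above the separated molecules at ωB97M-V/def2-TZVP//B3LYP-D3(BJ)/ma-def2-SVP (with p functions on hydrogen) in a conductor-like polarizable continuum model of acetonitrile that comes to 27.2 kcal/mol. The treatment of the low modes brings a barrier in free energy (low modes after Grimme, 1 atm) above the separated molecules at ωB97M-V/def2-TZVP//B3LYP-D3(BJ)/ma-def2-SVP (with p functions on hydrogen) in a conductor-like polarizable continuum model of acetonitrile that comes to 28.5 kcal/mol. A change of standard state gives a barrier in free energy (harmonic, 1 M) above the separated molecules at ωB97M-V/def2-TZVP//B3LYP-D3(BJ)/ma-def2-SVP (with p functions on hydrogen) in a conductor-like polarizable continuum model of acetonitrile that comes to 25.3 kcal/mol. With both changes in place, the calculation has a barrier in free energy (low modes after Grimme, 1 M) above the separated molecules at ωB97M-V/def2-TZVP//B3LYP-D3(BJ)/ma-def2-SVP (with p functions on hydrogen) in a conductor-like polarizable continuum model of acetonitrile that comes to 26.6 kcal/mol.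

So far the count has begun at the separated molecules. The reactant end of the path is a minimum of its own, and it offers a second zero for the same saddle point. From there the calculation has a barrier in electronic energy above the complex of the two partners at ωB97M-V/def2-TZVP//B3LYP-D3(BJ)/ma-def2-SVP (with p functions on hydrogen) in a conductor-like polarizable continuum model of acetonitrile that comes to 19.6 kcal/mol. The free-energy counterpart is a barrier in free energy (harmonic, 1 M) above the complex of the two partners at ωB97M-V/def2-TZVP//B3LYP-D3(BJ)/ma-def2-SVP (with p functions on hydrogen) in a conductor-like polarizable continuum model of acetonitrile that comes to 21.6 kcal/mol. Counted from the complex of the two partners the barrier in electronic energy at B3LYP-D3(BJ)/ma-def2-SVP (with p functions on hydrogen) in a conductor-like polarizable continuum model of acetonitrile is 3.3 kcal/mol higher than counted from the separated molecules. One caution: in a basis of this size each partner borrows the other's basis functions once the two are close, which lowers the complex and the transition state by a few kcal/mol against the separated molecules (basis-set superposition).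

What remains is where the step leads. The step shows a reaction energy in electronic energy between the minima at the two ends of the path at ωB97M-V/def2-TZVP//B3LYP-D3(BJ)/ma-def2-SVP (with p functions on hydrogen) in a conductor-like polarizable continuum model of acetonitrile that comes to -12.0 kcal/mol. The geometry method gives a reaction energy in electronic energy between the minima at the two ends of the path at B3LYP-D3(BJ)/ma-def2-SVP (with p functions on hydrogen) in a conductor-like polarizable continuum model of acetonitrile that comes to -11.9 kcal/mol. The two sides show a reaction energy in electronic energy between the separate, relaxed molecules of the two sides at ωB97M-V/def2-TZVP//B3LYP-D3(BJ)/ma-def2-SVP (with p functions on hydrogen) in a conductor-like polarizable continuum model of acetonitrile that comes to -8.3 kcal/mol. The blind forecast of -4.0 kcal/mol for the reaction energy in electronic energy between the separate, relaxed molecules of the two sides at ωB97M-V/def2-TZVP//B3LYP-D3(BJ)/ma-def2-SVP (with p functions on hydrogen) in a conductor-like polarizable continuum model of acetonitrile lies 4.3 kcal/mol over the calculated value.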